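Student: When this lactone splits off carbon dioxide, where along the path does each ring bond let go, and how high is the climb?

Let us begin with what the drawing shows. The reactant `CC(C)(C)[C@H:6]1[CH:8]=[CH:4][CH2:1][O:9][C:5]1=O` is a six-membered ring. C6 carries a tert-butyl group and is joined on one side to the carbonyl carbon C5 and on the other to the alkene carbon C8. C8 is doubly bonded to C4, C4 is joined to the methylene carbon C1, and C1 is bound to the ring oxygen O9, which leads back to C5. The products are the diene `[CH2:1]=[CH:4]/[CH:8]=[CH:6]/C(C)(C)C` and carbon dioxide, `O=[C:5]=[O:9]`. To get there, C6-C5 breaks and C1-O9 breaks. C6-C8 rises to a double bond, and C4-C1 rises to a double bond. O9-C5 rises to a double bond, while C8-C4 drops to a single bond.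

What would someone say who has only these drawings? The forecaster reasoned that six electrons move round the ring with nothing ionic or radical about it. With no catalyst present, it expected a single closed transition structure in which both ring bonds stretch at once, so that the path should run in one stage with no intermediate. The forecaster thought the two bonds would not stretch at equal pace. It reasoned that C1-O9 is a carbon-oxygen single bond at an allylic carbon and weaker than the carbon-carbon bond, and that the lone pairs on O9 could begin to build the second carbonyl bond as the oxygen lets go. C1-O9 was therefore expected to change before C6-C5. The forecaster argued that the tert-butyl group on C6 would help the other bond along without reversing the sequence. The forecaster judged the barrier to be demanding, since two sigma bonds would have to be largely broken before the stability of the products could pay back. It pictured a ring opened substantially with a diene not yet planar, and so expected a central transition state.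

Now to the calculation, with two conventions: charges are IAO charges and bond orders are Wiberg bond orders in the IAO basis, and energies are given in electronic energy at B3LYP-D3(BJ)/def2-SVP in the gas phase, unless something else is named, and a barrier is counted from the minimum at the reactant end of the path.

Look at the two ring bonds near the start of the stretch: at 4% of the stretch of the path in which the bonds change the electronic energy at B3LYP-D3(BJ)/def2-SVP in the gas phase is 11.5 kcal/mol above the minimum at the reactant end of the path, with C6-C5 at 1.56 Å (bond order 0.92), C1-O9 at 1.65 Å (0.83). On the number of stages, the blind forecast that the path would run in one stage holds: the path has a single stage.

Where does the top of the path lie? The transition state comes at 49% of the stretch of the path in which the bonds change. The blind forecast that the transition state would be central holds: judged by how far the bond changes have come, the transition state is central. The calculation finds there a barrier in electronic energy above the minimum at the reactant end of the path at B3LYP-D3(BJ)/def2-SVP in the gas phase that comes to 38.1 kcal/mol. A single-point energy on the same geometry yields a barrier in electronic energy above the minimum at the reactant end of the path at ωB97M-V/def2-TZVP//B3LYP-D3(BJ)/def2-SVP in the gas phase that comes to 43.9 kcal/mol. For the height of the climb, the blind forecast of 42.0 kcal/mol for the barrier in electronic energy above the minimum at the reactant end of the path at B3LYP-D3(BJ)/def2-SVP in the gas phase lies 3.9 kcal/mol over the calculated value.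

Do the two bonds go one after the other? C1-O9 is half changed at 39% of the stretch of the path in which the bonds change, and C6-C5 is half changed at 55% of that stretch. As to the sequence, the blind forecast that C1-O9 would change before C6-C5 along the path holds: along the path C1-O9 changes before C6-C5.

Finally, look at the gap between the diene and the departing carbon dioxide at the product end: at 99% of the stretch of the path in which the bonds change the electronic energy at B3LYP-D3(BJ)/def2-SVP in the gas phase is 15.5 kcal/mol above the minimum at the reactant end of the path, with C6-C5 at 2.38 Å (bond order 0.08), C1-O9 at 2.48 Å (0.02).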